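In `FC(F)(F)/[CH:1]=[CH:8]/COC/[CH:3]=[CH:2]/[CH:6]=[CH:7]/F>>FC(F)(F)[C@@H:1]1[C@@H:7](F)[CH:6]=[CH:2][C@H:3]2COC[C@H:8]21`, a trifluoromethyl group sits on C1 and a fluorine atom on C7. C8 and C3 each carry a methylene group, and those two methylene groups are joined through one oxygen atom, so all the reacting atoms belong to one chain. C2 and C6 carry hydrogen and nothing else.

Which bonds have to change? Two bonds form, C7-C1 and C3-C8. C1-C8, C2-C3 and C7-C6 each drop to a single bond, and C6-C2 rises to a double bond. The product as drawn has a six-membered carbon ring fused to a five-membered ring that holds the oxygen atom.

What kind of step is this? As drawn, from left to right, this step is an intramolecular Diels-Alder reaction.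

Where do the structures of the path come from? The saddle point and the minima on both sides were optimised at B3LYP-D3(BJ)/def2-SVP, and the saddle point has a cis ring fusion. Every other level here is a single point on those geometries.

How far does the barrier shift from level to level, and how high is it at each one? What follows is electronic energy at B3LYP-D3(BJ)/def2-SVP in the gas phase, with each barrier counted from the reactant at its lowest located minimum, wherever nothing else is named.

Start with the shifts. For the first single point, going from B3LYP-D3(BJ)/def2-SVP to B3LYP/6-31G(d)//B3LYP-D3(BJ)/def2-SVP, in electronic energy in the gas phase, raises the barrier, counted from the reactant at its lowest located minimum, by 6.3 kcal/mol. The dispersion term has a line of its own: at B3LYP-D3(BJ)/def2-SVP, in electronic energy, the D3(BJ) dispersion term lowers the barrier, counted from the reactant at its lowest located minimum, by 7.5 kcal/mol. Two levels remain. On one of them, going from B3LYP-D3(BJ)/def2-SVP to PBE0-D3(BJ)/def2-SVP//B3LYP-D3(BJ)/def2-SVP, in electronic energy in the gas phase, lowers the barrier, counted from the reactant at its lowest located minimum, by 1.8 kcal/mol. On the other, going from B3LYP-D3(BJ)/def2-SVP to ωB97X-D/def2-SVP//B3LYP-D3(BJ)/def2-SVP, in electronic energy in the gas phase, raises the barrier, counted from the reactant at its lowest located minimum, by 3.5 kcal/mol.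

Now the barriers themselves, level by level in that order. In the calculation, one set of structures, the saddle point and the minima on both sides as optimised at B3LYP-D3(BJ)/def2-SVP, gives a barrier in electronic energy above the reactant at its lowest located minimum in the gas phase of 21.0 kcal/mol at B3LYP-D3(BJ)/def2-SVP, 27.3 kcal/mol at B3LYP/6-31G(d), 28.5 kcal/mol at B3LYP/def2-SVP, 19.2 kcal/mol at PBE0-D3(BJ)/def2-SVP and 24.5 kcal/mol at ωB97X-D/def2-SVP.

What about the product end of the path? The first of the reaction energies is a reaction energy that comes to -36.2 kcal/mol between the reactant and the product, each at its lowest located minimum, in electronic energy at B3LYP-D3(BJ)/def2-SVP in the gas phase. Then comes a reaction energy that comes to -31.0 kcal/mol between the reactant and the product, each at its lowest located minimum, in electronic energy at B3LYP/6-31G(d)//B3LYP-D3(BJ)/def2-SVP in the gas phase. The next entry is a reaction energy that comes to -29.9 kcal/mol between the reactant and the product, each at its lowest located minimum, in electronic energy at B3LYP/def2-SVP//B3LYP-D3(BJ)/def2-SVP in the gas phase. The remaining two are a reaction energy that comes to -45.8 kcal/mol between the reactant and the product, each at its lowest located minimum, in electronic energy at PBE0-D3(BJ)/def2-SVP//B3LYP-D3(BJ)/def2-SVP in the gas phase and a reaction energy that comes to -44.5 kcal/mol between the reactant and the product, each at its lowest located minimum, in electronic energy at ωB97X-D/def2-SVP//B3LYP-D3(BJ)/def2-SVP in the gas phase.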